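As drawn, the reactant `C/[N:5]=[C:1](O)\[CH:3]=[CH:7]\O` is an open chain of four reacting atoms, N5, C1, C3 and C7. N5 carries a methyl group and is doubly bonded to C1. C1 bears a hydroxy group and is joined by a single bond to C3. C3 is doubly bonded to C7, the chain end, which bears a second hydroxy group. In the product `C[N:5]1[C:1](O)=[CH:3][CH:7]1O` the two ends of this chain are joined, so a ring of four atoms results. C7-N5 forms. C7-C3 drops to a single bond, C1-C3 rises to a double bond, and C1-N5 drops to a single bond. No bond of the chain is cut, and the reacting atoms form a ring of four atoms at the transition state.

The forecaster reasoned that only one bond is made and that the shift of the double bonds would accompany this single event, so it expected a path without an intermediate halt. The forecaster judged that a small ring made from a conjugated open chain should lie above the reactant in energy. It reasoned that the transition state should therefore look like the product, with the ring all but closed. On the height, the forecaster argued that closures of this kind should be costly because the chain ends would have to twist out of conjugation before the new bond pays anything back, and that the unfavourable reaction energy should add to this. The forecaster thought that the lone pair on nitrogen would offer a readier terminus than carbon and should take something off the cost.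

Two conventions are needed for the walk along the path. For the energies, barriers are counted from the minimum at the reactant end of the path; unless something else is named they are given in electronic energy, in the gas phase, at B3LYP-D3(BJ)/def2-SVP. For the bonds, bond orders are Wiberg bond orders in the IAO basis.

The place to look is the gap between the chain ends at the top of the profile: at 49% of the stretch of the path in which the bonds change the electronic energy at B3LYP-D3(BJ)/def2-SVP in the gas phase is 47.3 kcal/mol above the minimum at the reactant end of the path, with C7-N5 at 2.13 Å (bond order 0.46). Where does this top stand within the bond changes? In the calculation, the transition state lies at 48% of the stretch of the path in which the bonds change. On that position, the blind forecast that the transition state would be late does not hold: judged by how far the bond changes have come, the transition state is central.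

The height itself comes out in the calculation as a 47.3 kcal/mol barrier in electronic energy above the minimum at the reactant end of the path at B3LYP-D3(BJ)/def2-SVP in the gas phase. A single-point energy on the same geometry gives a 47.9 kcal/mol barrier in electronic energy above the minimum at the reactant end of the path at ωB97M-V/def2-TZVP//B3LYP-D3(BJ)/def2-SVP in the gas phase. On the height, the blind forecast of 38.0 kcal/mol for the barrier in electronic energy above the minimum at the reactant end of the path at B3LYP-D3(BJ)/def2-SVP in the gas phase came out 9.3 kcal/mol too low.

What remains is the state of the ring bond at the far end of the stretch: at 100% of the stretch of the path in which the bonds change the electronic energy at B3LYP-D3(BJ)/def2-SVP in the gas phase is 30.7 kcal/mol above the minimum at the reactant end of the path, with C7-N5 at 1.62 Å (bond order 0.83). As to the course of the whole path, the blind forecast that the path would run in one stage holds: along the path the bonds change in one stage.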